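Which bonds change in the reaction below, and what barrier does the calculation find for it?

In `CC[n:2]1[n:1][n:6][c:8](-c2ccccc2)[n:5]1>>CC[N-:2][N+:5]#[C:8]c1ccccc1.[N:1]#[N:6]`, an ethyl group sits on N2 and a phenyl group sits on C8. As drawn, from left to right, this step is a loss of dinitrogen from a 2,5-disubstituted tetrazole to a nitrile imine.

The reactant `CC[n:2]1[n:1][n:6][c:8](-c2ccccc2)[n:5]1` is a five-membered ring of four nitrogen atoms and one carbon atom. Read round from the atom that bears the ethyl group, the ring runs N2, N1, N6, C8, N5 and back to N2. N2 and C8 are the two ring atoms with a substituent; N1, N6 and N5 carry neither a group nor a hydrogen. The ethyl group is attached to N2 through its methylene carbon, and the phenyl group is attached to C8 through one carbon of its six-membered ring. That six-membered ring has no bond among those that change.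

C8 stands between N6 and N5, and N1 stands between N2 and N6. N1 and N6 are therefore neighbours in the ring, and each is also bonded to one of the two substituted atoms. Two bonds break: C8-N6 and N2-N1. These are the two bonds that hold the N1 and N6 pair in the ring. No bond forms between atoms that were apart in the reactant. C8-N5 and N1-N6 remain in place and change their order.

The five-membered ring is gone from the products, and one molecule has become two. The open chain `CC[N-:2][N+:5]#[C:8]c1ccccc1` is new: N2 bears the ethyl group and a formal negative charge, N5 bears a formal positive charge, and C8-N5 is drawn as a triple bond, with the phenyl group still on C8. The second product `[N:1]#[N:6]` is dinitrogen, in which N1-N6 is a triple bond.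

Counted from the minimum at the reactant end of the path; in this class one molecule passes through the saddle point; all at B3LYP-D3(BJ)/def2-SVP, geometries and harmonic frequencies too, as an ideal gas at 298.15 K and 1 atm.

A Gibbs free energy of activation adds to the electronic barrier the changes in zero-point energy, thermal enthalpy and, times minus the temperature, entropy.

The barrier goes from 44.2 kcal/mol in electronic energy to 39.4 kcal/mol in free energy: by -4.8 kcal/mol.

By itself the entropy term is -1.7 kcal/mol: on one molecule's way to the saddle point, translation and nearly all rotation stay as they were.

56 reactions of the class are counted: their median correction is -4.3 kcal/mol, and four of five run from -4.9 kcal/mol to -3.9 kcal/mol; here it lies inside that range.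

Taking 4.3 kcal/mol off the electronic barrier of each of these reactions gave the one in free energy to within 0.6 kcal/mol in at least four cases in five: the margin to keep.

For this reaction the median correction gives 39.9 kcal/mol, the computed barrier 39.4 kcal/mol: a gap of 0.5 kcal/mol, inside the margin.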